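On seeing the two molecules, the forecaster thought of a group transfer in which the hydroxy-enyne would pass electron density to the ketene. It reasoned that the central ketene carbon should be the site of attack by the terminal alkyne carbon. The forecaster pictured the hydroxyl hydrogen being handed to the ketene terminus as the electrons would shift along the chain. The forecaster argued that the carbon-carbon bond should be made in advance of the hydrogen transfer, and that negative charge gathering on the ketene terminus would then pull the hydrogen over. The hydroxyl group was thought to be fairly acidic, and the forecaster reasoned that the conjugated chain would steady the charge as it developed. The forecaster concluded that the hydrogen should stand roughly midway at the saddle point, that the bond to oxygen would be somewhat stretched, and that the bond to carbon would still be long. For the barrier, the forecaster reasoned that a large ring and the loss of alkyne and ketene pi bonds should make the climb costly, and that the gain of a carbonyl group would offset this only in part. The forecaster judged that the transition state would be central.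

The structures as drawn fix what has to happen. In the naming used from here on, partner A is `[CH:8]#[C:2]/[CH:6]=[CH:5]\[OH:10]`, which bears C2, H10, C5, C6, C8 and O10, and partner B is `[CH2:7]=[C:11]=O`, which bears C7 and C11. The whole change reads `O=[C:11]=[CH2:7].[OH:10]/[CH:5]=[CH:6]\[C:2]#[CH:8]>>O=[C:11]([CH:8]=[C:2]=[CH:6][CH:5]=[O:10])[CH3:7]`. Two bonds form, C7-H10 and C11-C8, and one bond, O10-H10, breaks. The remaining changes are shifts of bond order along the chain from O10 to C8 and within the ketene, and the product is `CC(=O)C=C=CC=O`. At the transition state the reacting atoms form a ring of eight atoms.

The question of geometry comes before that of energy. For the hydrogen on its way to carbon, the optimised saddle point has a C7-H10 distance of 1.75 Å at the transition state, against a C7-H10 distance of 1.10 Å at the product end of the path. The blind forecast of 1.40 Å for C7-H10 at the transition state was 0.35 Å too short. On the oxygen side, the same structure shows an O10-H10 distance of 1.04 Å, to be set beside an O10-H10 distance of 0.98 Å at the reactant end of the path. On that length, the blind forecast of 1.15 Å for O10-H10 at the transition state was 0.11 Å too long, which counts as a hit. The carbon-carbon contact is found as a C11-C8 distance of 1.88 Å, and it ends as a C11-C8 distance of 1.51 Å at the product end of the path. The saddle point is characterised by a single imaginary frequency of 378i cm-1, and of the stretching of the three forming and breaking bonds in the imaginary mode, C11-C8 makes up 71%.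

How far each bond has come is a matter of bond orders, and a convention is needed: by bond order is meant the Wiberg bond order in the IAO basis, by charge the IAO charge, at B3LYP-D3(BJ)/def2-SVP. In these terms C11-C8 has made 46% of its change in bond order at the transition state, while C7-H10 has made 16% of its change in bond order. For the bond to oxygen, O10-H10 has made 18% of its change in bond order. Over all of them, the three forming and breaking bonds have made 27% of their change in bond order on average. As to the place of the saddle point on the path, the blind forecast that the transition state would be central does not hold: the saddle point is early. The path itself has a simple form: along the path the bonds change in one stage, and along the path O10-H10 and C7-H10 change together. The flow of charge between the molecules can also be stated, since partner A has given up 0.20 e of charge at the transition state.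

What remains is the energy. The convention is this: unless something else is named, an energy here is an electronic energy at ωB97M-V/def2-TZVP on geometries from B3LYP-D3(BJ)/def2-SVP in the gas phase, and a barrier is counted from the complex of the two partners. Between its two ends the path spans a -30.1 kcal/mol reaction energy in electronic energy between the minima at the two ends of the path at ωB97M-V/def2-TZVP//B3LYP-D3(BJ)/def2-SVP in the gas phase. The height of the climb depends on the functional, and this is part of what the calculation does and does not show. Single points at a second functional yield a barrier in electronic energy above the complex of the two partners at M06-2X/def2-TZVP//B3LYP-D3(BJ)/def2-SVP in the gas phase that comes to 22.0 kcal/mol. The reference value of this discussion is a barrier in electronic energy above the complex of the two partners at ωB97M-V/def2-TZVP//B3LYP-D3(BJ)/def2-SVP in the gas phase that comes to 21.3 kcal/mol. The blind forecast of 29.0 kcal/mol for the barrier in electronic energy above the complex of the two partners at ωB97M-V/def2-TZVP//B3LYP-D3(BJ)/def2-SVP in the gas phase was 7.7 kcal/mol too high.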